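`C[C:8]1=[N:6][C@H:4](C)[CH2:7]1`

The one bond to be broken is C7-C4. No bond has to be made between atoms unbonded in the reactant, as the reaction drawn here shows: `C[C:8]1=[N:6][C@H:4](C)[CH2:7]1>>C[C:8](/[N:6]=[CH:4]\C)=[CH2:7]`.

As drawn, from left to right, this step is a four-electron ring opening of a 1-azetine.

What does the reactant hold? Its ring has four members, three carbons and one nitrogen, in the sequence C4, N6, C8, C7. A double bond joins C8 to N6. Single bonds join N6 to C4, C4 to C7, and C7 to C8.

What sits at the reacting atoms? C8 carries a methyl group outside the ring. C4 carries a methyl group and a hydrogen, and it is the one stereocentre of the molecule. C7 is a methylene group with its two hydrogens. N6 bears nothing beyond its two ring neighbours.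

Which bond is cut? C7-C4 breaks, the single bond between the methylene carbon and the carbon that holds the methyl group and the hydrogen. No hydrogen moves from one atom to another.

What is new in the product? The ring is gone, and an open chain of the same atoms stands in its place. C7-C8 rises to a double bond, which makes C7 a methylene end. N6-C4 rises to a double bond, drawn with C8 and the methyl group of C4 cis, and C4 is a stereocentre no longer. C8-N6 drops to a single bond, the link between the two double bonds.

The geometries come from B3LYP-D3(BJ)/def2-SVP; the barriers, electronic energies in the gas phase, count from the reactant at its lowest located minimum. The barrier of this step: 40.1 kcal/mol at B3LYP/def2-SVP; 39.3 kcal/mol at B3LYP-D3(BJ)/def2-SVP; the move, -0.8 kcal/mol. The 328 steps of its class computed alike show -0.3 kcal/mol in the median for that change, eight of ten between -1.3 kcal/mol and +0.3 kcal/mol: this step lies inside that span. The class's median move, -0.3 kcal/mol, is small: what counts on a next step of this class computed alike is the allowance: the barrier at B3LYP/def2-SVP with the median added came within 1.0 kcal/mol of the barrier at B3LYP-D3(BJ)/def2-SVP in eight of ten or more of these steps. For this step too the sum came within the allowance: 39.8 kcal/mol, 0.5 kcal/mol from its barrier at B3LYP-D3(BJ)/def2-SVP.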